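Look at the structures as drawn, and leave the energies aside for now. Here is the ring, `C[C:9]1=[CH:1]CC[CH:3]=[CH:4]1`, and here is its partner, the aldehyde `FC(F)[CH:7]=[O:6]`. What sits on the reacting atoms? In the ring, C9 carries a methyl group and is doubly bonded to C1, a carbon with one hydrogen. The second double bond joins C4 and C3, and C4 is bonded to C9, so C1, C9, C4 and C3 make up the diene. Two methylene groups link C1 and C3 on the other side of the ring. Now compare the two ends of the diene. C1 has the methyl-bearing carbon as its neighbour in the diene; C3 has C4, which carries a hydrogen. In the aldehyde, C7 carries the difluoromethyl group and one hydrogen, and it is doubly bonded to O6.

What has to happen? The carbon-oxygen double bond adds across the two ends of the diene, and you can pair the ends in two ways. In the para pairing, `C[C:9]1=[CH:1]CC[CH:3]=[CH:4]1.FC(F)[CH:7]=[O:6]>>C[C:9]1=[CH:4][C@@H:3]2CC[C@H:1]1[O:6][C@H:7]2C(F)F`, C3-C7 forms and C1-O6 forms. In the meta pairing, `C[C:9]1=[CH:1]CC[CH:3]=[CH:4]1.FC(F)[CH:7]=[O:6]>>C[C:9]1=[CH:4][C@@H:3]2CC[C@H:1]1[C@@H:7](C(F)F)[O:6]2`, C1-C7 forms and C3-O6 forms. Either way, C4-C9 rises to a double bond, while C1-C9, C3-C4 and C7-O6 each drop to a single bond. In every case the reacting atoms form a ring of six atoms at the transition state. Each pairing also comes in an endo and an exo form, named by the difluoromethyl group, and that gives you four paths: exo para, endo para, endo meta and exo meta. So what is open? How far have the new bonds come at each transition state? How high is each barrier? And what goes along with the barrier?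

To follow a bond you need a yardstick, and here it is: bond orders are Wiberg bond orders in the IAO basis, at B3LYP-D3(BJ)/def2-SVP. Take the exo para path. C3-C7 has covered 45% of the way to its product bond order at the transition state of the exo para path, and C1-O6 has covered 31% of the way to its product bond order. Now stay with the para pairing and switch its shape. C3-C7 has covered 45% of the way to its product bond order at the transition state of the endo para path, and C1-O6 has covered 30% of the way to its product bond order. Then move to the other pairing, in its endo form. C1-C7 has covered 47% of the way to its product bond order at the transition state of the endo meta path, and C3-O6 has covered 28% of the way to its product bond order. Its exo form remains. C1-C7 has covered 47% of the way to its product bond order at the transition state of the exo meta path, and C3-O6 has covered 28% of the way to its product bond order. Where do these saddle points lie on the way from the starting molecules to the products? The transition state is early in all four paths.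

Now the heights, with one convention for all of them: unless something else is named, barriers are counted from the separated molecules and given in electronic energy, in the gas phase, at ωB97M-V/def2-TZVP//B3LYP-D3(BJ)/def2-SVP. How high does each path reach? The calculation sets the four side by side, in rising order of the barrier in electronic energy above the separated molecules at ωB97M-V/def2-TZVP//B3LYP-D3(BJ)/def2-SVP in the gas phase: the endo meta path, 14.9 kcal/mol; the endo para path, 17.5 kcal/mol, and the exo meta path, 17.6 kcal/mol, about the same; the exo para path, 20.1 kcal/mol. Now the verdict on the two endo paths: the endo meta path is favoured over the endo para path, of the paths computed. Here is the gap between them: the barrier in electronic energy above the separated molecules at ωB97M-V/def2-TZVP//B3LYP-D3(BJ)/def2-SVP in the gas phase of the endo meta path lies 2.6 kcal/mol below that of the endo para path. Set that same meta path against each exo path in turn. The barrier in electronic energy above the separated molecules at ωB97M-V/def2-TZVP//B3LYP-D3(BJ)/def2-SVP in the gas phase of the endo meta path lies 2.7 kcal/mol below that of the exo meta path. The barrier in electronic energy above the separated molecules at ωB97M-V/def2-TZVP//B3LYP-D3(BJ)/def2-SVP in the gas phase of the endo meta path lies 5.2 kcal/mol below that of the exo para path.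

What sets the transition states apart? Start with a simple question: how evenly are the two new bonds made at each saddle point? In rising order of the synchronicity at the transition state: the endo meta path, 0.75, and the exo meta path, 0.75, about the same; the endo para path, 0.81, and the exo para path, 0.82, about the same. Go back to the meta pairing and its two new bonds. Which of the pair has come further? C1-C7 is further along than C3-O6 at the transition state of the exo meta path, and at the transition state of the endo meta path, C3-O6 is less advanced than C1-C7.

One more thing to read off the drawings: in the para products O6 sits on C1 and C7 on C3, and in the meta products O6 sits on C3 and C7 on C1. The calculation also compares the two sides of each reaction, in rising order of the reaction energy in electronic energy between the separate, relaxed molecules of the two sides at ωB97M-V/def2-TZVP//B3LYP-D3(BJ)/def2-SVP in the gas phase: the endo meta path, -29.5 kcal/mol, and the endo para path, -29.0 kcal/mol, about the same; the exo meta path, -27.9 kcal/mol, and the exo para path, -27.5 kcal/mol, about the same. Does the reaction energy go along with the barrier here? Among the four paths, in every pair that differs in both, the lower barrier in electronic energy above the separated molecules at ωB97M-V/def2-TZVP//B3LYP-D3(BJ)/def2-SVP in the gas phase goes with the lower reaction energy between the separate, relaxed molecules of the two sides; in two further pairs the barrier differs though the reaction energy does not.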